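`C[Si](C)(C)C/[CH:9]=[CH:6]/[CH2:2][Se@@:3](C)=[O:4]`

C9-O4 has to be made and C2-Se3 has to be broken in `C[Si](C)(C)C/[CH:9]=[CH:6]/[CH2:2][Se@@:3](C)=[O:4]>>C[Si](C)(C)C[C@H:9]([O:4][Se:3]C)[CH:6]=[CH2:2]`. The step drawn here, read from left to right, is a [2,3]-sigmatropic rearrangement of an allylic sulfoxide or selenoxide (the Mislow-Evans type). The reactant is an allylic selenoxide: Se3 is a stereocentre as drawn, carrying a methyl group and the oxygen O4, and it is bonded to the methylene carbon C2. C2 is attached to C6, and C6 and C9 share a trans double bond. C9 carries one hydrogen and a trimethylsilylmethyl group. In the product, selenium carries only the methyl group and O4. C9 is a stereocentre there, bearing hydrogen, O4, the trimethylsilylmethyl group and C6. C6-C2 rises to a double bond, and C2 is a terminal methylene in the product. C9-C6 drops to a single bond, and Se3-O4 drops to a single bond. At the saddle point the reacting atoms C2, Se3, O4, C9 and C6 form a ring of five atoms. No structure was relaxed in a solvent model: each such model acts on the gas-phase geometries as they are; the zero of every barrier is the reactant at its lowest located minimum; the level is B3LYP-D3(BJ)/def2-SVP throughout, and the kind of energy is electronic. In the gas phase this step's barrier is 9.7 kcal/mol; in a conductor-like polarizable continuum model of acetonitrile it is 12.8 kcal/mol, and the shift is +3.1 kcal/mol. Among the steps counted for the class, 157 in all, a median shift of +2.8 kcal/mol is found, and a span of +1.9 kcal/mol to +3.4 kcal/mol for eight of ten; this step is one of the counted; it lies within that span. When a further step of the class is taken up, its barrier in the gas phase plus 2.8 kcal/mol stands for the one in the conductor-like model of acetonitrile, plus or minus 0.9 kcal/mol (so far does the span reach from its median); that margin is on the change of medium alone. Worked through for this step, 9.7 kcal/mol plus 2.8 kcal/mol equals 12.5 kcal/mol; the calculation in the conductor-like model of acetonitrile gives 12.8 kcal/mol, a distance of 0.3 kcal/mol, inside the margin; the barrier in the gas phase, left as it is, lies 3.1 kcal/mol from the value computed in the conductor-like model of acetonitrile.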